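`C[C:6](=O)[N:9](C)/[CH:7]=[N:3]/c1cccc([N+](=O)[O-])c1`

C6-N3 and C6-N9 are the two bonds to be made and broken in this reaction: `C[C:6](=O)[N:9](C)/[CH:7]=[N:3]/c1cccc([N+](=O)[O-])c1>>C[C:6](=O)[N:3](c1cccc([N+](=O)[O-])c1)/[CH:7]=[N:9]/C`. The step drawn here, read from left to right, is a 1,3-shift of an acyl group between the two nitrogens of an amidine. Start with the reactant, one neutral molecule. Its core is a chain of three atoms, N9, C7 and N3, with C7 in the middle. C7 carries one hydrogen and is bonded to the two nitrogens, which share no bond with each other. N9 has three bonds to carbon: one to a methyl group, one to C7 and one to C6. C6 is the carbonyl carbon of an acetyl group: it bears a methyl group and a doubly bonded oxygen, and its third bond runs to N9. N3 stands at the other end of the chain. It has a double bond to C7 and a single bond to a benzene ring, and that ring carries a nitro group meta to N3. The formal charges of the molecule sit in the nitro group alone, plus on its nitrogen and minus on one oxygen. C6 and N3 start with no bond between them, and N9 and C7 lie between them along the chain. Four atoms react: C6, N9, C7 and N3. C6-N3 forms. C6-N9 breaks. N9-C7 rises to a double bond, and C7-N3 drops to a single bond. No atom enters or leaves, and one molecule gives one molecule. The bonds inside the acetyl group, the benzene ring and the nitro group stay as drawn, and so do the hydrogen on C7 and the methyl group on N9. In the product, N3 bears the acetyl group beside the benzene ring and C7, and N9 bears its methyl group and a double bond to C7. In this class one molecule passes through the saddle point; level, geometries and harmonic frequencies: B3LYP-D3(BJ)/def2-SVP; an ideal gas, 298.15 K, 1 atm; barriers count from the reactant at its lowest located minimum. From electronic to Gibbs free energy a barrier adds three changes: zero-point energy, thermal enthalpy, and entropy times minus the temperature. In electronic energy 39.0 kcal/mol, in free energy 36.7 kcal/mol: this reaction's correction comes to -2.3 kcal/mol. By itself the entropy term is -0.2 kcal/mol: on one molecule's way to the saddle point, translation and nearly all rotation stay as they were. 59 reactions counted for the class: a median correction of -1.3 kcal/mol, four in five between -2.1 kcal/mol and -0.5 kcal/mol; here it lies under that range. A margin of 0.8 kcal/mol around the electronic barrier less 1.3 kcal/mol took in at least four in five of these reactions: keep it for a further reaction. Here: 37.7 kcal/mol with the median correction, 36.7 kcal/mol by the calculation: 1.0 kcal/mol apart, outside the margin.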